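`[CH3:3][OH:9].FC(F)(F)[C:6](C1OCCO1)=[O:5]>>[CH2:3]=[O:9].FC(F)(F)[C@H:6](C1OCCO1)[OH:5]`

`[CH3:3][OH:9].FC(F)(F)[C:6](C1CC1)=[O:5]>>[CH2:3]=[O:9].FC(F)(F)[C@H:6](C1CC1)[OH:5]`

The two reactions shown share their class: either one, taken from left to right as drawn, is an uncatalysed transfer of two hydrogens from an alcohol to a carbonyl group.

The one change between the two structures is the group on C6: a 1,3-dioxolan-2-yl group in the 1,3-dioxolan-2-yl member, a cyclopropyl group in the cyclopropyl member. On the left-hand side of each reaction stand methanol and a ketone, whose carbonyl carbon C6 bears that group and a trifluoromethyl group, with O5 as the carbonyl oxygen. On the right-hand side stand formaldehyde and a secondary alcohol, in which C6 bears those two groups, the former H3 and the hydroxyl oxygen O5, and O5 bears the former H9. In both members the right-hand side has two new bonds, H3-C6 and H9-O5. Two bonds of methanol are gone: H3-C3, on its methyl carbon, and O9-H9, in its hydroxyl group. C3-O9 rises to a double bond, and C6-O5 drops to a single bond. The varied group is bonded directly to C6 on both sides, which places it on an atom whose bonds change and two bonds from O5. On the left-hand side C3 and O9 belong to the other molecule, and on the right-hand side they again stand apart from the varied group, in formaldehyde.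

The four reaction energies are computed at B3LYP-D3(BJ)/def2-SVP for the gas phase; either member's reaction energy is a difference between the separate, relaxed molecules of the two sides: right-hand side less left-hand side; the structures of reactants and products were optimised once, at B3LYP-D3(BJ)/def2-SVP, and their harmonic frequencies come from that level too; two reaction energies within 1.0 kcal/mol of each other are too close to call; otherwise the more negative one is named as the lower; in the zero-point-corrected energy each molecule's electronic energy is raised by the zero-point energy of its harmonic vibrations. In electronic energy, -7.0 kcal/mol is computed as the reaction energy of the 1,3-dioxolan-2-yl member, 2.9 kcal/mol as that of the cyclopropyl member; the difference comes to 9.9 kcal/mol, and the lower value belongs to the 1,3-dioxolan-2-yl member. The 1,3-dioxolan-2-yl member's reaction energy in the zero-point-corrected energy amounts to -7.2 kcal/mol, the cyclopropyl member's to 2.4 kcal/mol: the 1,3-dioxolan-2-yl member is lower in reaction energy by 9.6 kcal/mol. Subtracting the 1,3-dioxolan-2-yl member's reaction energy from the cyclopropyl member's gives the energy of a formal exchange: the cyclopropyl member's reaction forwards, the 1,3-dioxolan-2-yl member's backwards. The step from electronic energy to the zero-point-corrected energy changes the reaction energy of the 1,3-dioxolan-2-yl member by -0.2 kcal/mol and that of the cyclopropyl member by -0.5 kcal/mol; the difference between the two changes by 0.3 kcal/mol, from +9.9 kcal/mol to +9.6 kcal/mol. From 215 reactions of this class 242 pairs were formed and counted: the median shift of a reaction energy is 0.3 kcal/mol in size, the median change of a difference 0.2 kcal/mol; eight in ten differences change by 0.4 kcal/mol or less; a lower member can be named in electronic energy in 153 pairs: in the zero-point-corrected energy the same member is lower in 145, the other in none, and the call is too close in 8; this pair was itself counted. On a further pair from this class, take the difference as it stands in electronic energy and use that value in the zero-point-corrected energy: eight pairs out of ten stay within 0.4 kcal/mol; the ranking is kept in 145 of 153 ranked pairs; for a single reaction energy the median shift is 0.3 kcal/mol, above the difference's 0.2 kcal/mol yet under two times that; agreement between the two settings is counted; the accuracy of the harmonic treatment is a separate matter. In this pair the difference changes by 0.3 kcal/mol, within the rule's 0.4 kcal/mol; and the 1,3-dioxolan-2-yl member keeps the lower reaction energy from electronic energy to the zero-point-corrected energy.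

How often such an estimate holds was counted on some computed cases of the class; for further cases it may hold less often.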